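What can be trusted before any energy is known? Only the drawing: `CC[C@@H]1[C@@H](C(=O)OC)[C@H:6]2[N:9]=[N:3][C@@H:1]1[CH:5]=[N:2]2>>CC[C@@H]1[C@@H](C(=O)OC)[CH:6]=[N:2][CH:5]=[CH:1]1.[N:3]#[N:9]`. C1 and C6 each carry one nitrogen of the azo bridge, N3 and N9. C1 is also bonded to C5, and C5 is doubly bonded to N2, which closes back onto C6. The carbon bonded to C1 bears the ethyl group, and the carbon bonded to C6 bears the ester group.

The step drawn here, read from left to right, is a retro-Diels-Alder loss of dinitrogen from the bicyclic adduct of an azine and an alkene.

As drawn, C1-N3 and N9-C6 break. N3-N9 rises to a triple bond, C1-C5 and C6-N2 each rise to a double bond, and N2-C5 drops to a single bond.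

What might one guess from that alone? The forecaster reasoned that the stable triple bond of dinitrogen would pull the reaction energy down. It thought the conjugation of the new double bonds would add to that. For the barrier, it reasoned that the azo bridge would leave readily. It thought the neighbouring N2 would weaken the breaking bonds. It expected delocalization across the cyclic array to help the transition state. The forecaster judged this loss of nitrogen to be easier than from a plain saturated bicyclic azo compound.

Which energy, though, and counted from where? Unless something else is named, an energy here is an electronic energy at ωB97M-V/def2-TZVP on geometries from B3LYP-D3(BJ)/def2-SVP in the gas phase and a barrier is counted from the reactant at its lowest located minimum.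

The calculation finds an 11.1 kcal/mol barrier at ωB97M-V/def2-TZVP//B3LYP-D3(BJ)/def2-SVP in the gas phase, in electronic energy, above the reactant at its lowest located minimum. The blind forecast of 16.0 kcal/mol for the barrier in electronic energy above the reactant at its lowest located minimum at ωB97M-V/def2-TZVP//B3LYP-D3(BJ)/def2-SVP in the gas phase proved 4.9 kcal/mol too high.

Does the starting point move that number? The reactant end of the path is a starting point of its own, and from it the count comes to an 11.0 kcal/mol barrier at ωB97M-V/def2-TZVP//B3LYP-D3(BJ)/def2-SVP in the gas phase, in electronic energy, above the minimum at the reactant end of the path.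

How much of the number belongs to the method? Level after level on the same structures (the saddle point and the minima on both sides, from B3LYP-D3(BJ)/def2-SVP), the barrier in electronic energy above the reactant at its lowest located minimum in the gas phase reads 7.7 kcal/mol at B3LYP-D3(BJ)/def2-SVP, 6.4 kcal/mol at B3LYP-D3(BJ)/def2-TZVP, 10.4 kcal/mol at M06-2X/6-31G(d), 10.5 kcal/mol at PBE0-D3(BJ)/def2-TZVP and 11.1 kcal/mol at ωB97M-V/def2-TZVP. Against the geometry's own level, from B3LYP-D3(BJ)/def2-SVP to B3LYP-D3(BJ)/def2-TZVP//B3LYP-D3(BJ)/def2-SVP the barrier, counted from the reactant at its lowest located minimum, falls by 1.3 kcal/mol; both barriers are in electronic energy in the gas phase. Taking the same reference, from B3LYP-D3(BJ)/def2-SVP to M06-2X/6-31G(d)//B3LYP-D3(BJ)/def2-SVP the barrier, counted from the reactant at its lowest located minimum, rises by 2.7 kcal/mol; both barriers are in electronic energy in the gas phase. With that reference again, from B3LYP-D3(BJ)/def2-SVP to PBE0-D3(BJ)/def2-TZVP//B3LYP-D3(BJ)/def2-SVP the barrier, counted from the reactant at its lowest located minimum, rises by 2.8 kcal/mol; both barriers are in electronic energy in the gas phase.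

And a surrounding medium? At B3LYP-D3(BJ)/def2-SVP, in electronic energy, a conductor-like polarizable continuum model of acetonitrile in place of the gas phase raises the barrier, counted from the reactant at its lowest located minimum, by 1.9 kcal/mol. Asking again with another continuum, at B3LYP-D3(BJ)/def2-SVP, in electronic energy, the SMD (solvation model based on density) continuum model of acetonitrile in place of the gas phase raises the barrier, counted from the reactant at its lowest located minimum, by 2.3 kcal/mol. For the remaining medium, at B3LYP-D3(BJ)/def2-SVP, in electronic energy, the SMD (solvation model based on density) continuum model of toluene in place of the gas phase raises the barrier, counted from the reactant at its lowest located minimum, by 1.1 kcal/mol.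

Where does the step lead? The step delivers a -31.9 kcal/mol reaction energy at ωB97M-V/def2-TZVP//B3LYP-D3(BJ)/def2-SVP in the gas phase, in electronic energy, between the separate, relaxed molecules of the two sides. The blind forecast of -55.0 kcal/mol for the reaction energy in electronic energy between the separate, relaxed molecules of the two sides at ωB97M-V/def2-TZVP//B3LYP-D3(BJ)/def2-SVP in the gas phase proved 23.1 kcal/mol too low. The path shows a -34.0 kcal/mol reaction energy at ωB97M-V/def2-TZVP//B3LYP-D3(BJ)/def2-SVP in the gas phase, in electronic energy, between the minima at the two ends of the path. The calculation also holds a -32.3 kcal/mol reaction energy at B3LYP-D3(BJ)/def2-SVP in the gas phase, in electronic energy, between the minima at the two ends of the path.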